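Partner A is `[CH2:8]=[N+:6](C)[N-:5]C(C)=O`, which bears N5, N6 and C8, and partner B is `C[C:9]#[C:2]SC`, which bears C2 and C9. In the calculation the frontier orbitals come out as the HOMO of partner A at -6.3 eV at B3LYP-D3(BJ)/def2-SVP and the LUMO of partner A at -1.6 eV at B3LYP-D3(BJ)/def2-SVP. Its counterpart has the HOMO of partner B at -5.8 eV at B3LYP-D3(BJ)/def2-SVP and the LUMO of partner B at 0.2 eV at B3LYP-D3(BJ)/def2-SVP.

Which pairing of filled and empty orbital lies closer? Here the gap from the HOMO of partner B to the LUMO of partner A at B3LYP-D3(BJ)/def2-SVP, 4.2 eV, is smaller than the gap from the HOMO of partner A to the LUMO of partner B at B3LYP-D3(BJ)/def2-SVP, 6.4 eV.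

What must happen in the drawn structures? In partner A, the methylene carbon C8 is double-bonded to the positively charged N6, which carries a methyl group and is joined to the negatively charged N5, and N5 bears the acetyl group. In partner B, C2 carries the methylthio group and C9 a methyl group. C8-C2 forms and N5-C9 forms, so a ring closes. C8-N6 drops to a single bond. C2-C9 drops to a double bond. The product as drawn is a five-membered ring.

How close are the partners at the saddle point? The optimised structure has C8-C2 at 2.18 Å and N5-C9 at 2.44 Å at the transition state. For scale, the finished ring shows C8-C2 measuring 1.51 Å at the product end of the path and N5-C9 measuring 1.41 Å.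

How much bonding is there at those distances? For what comes next, the charges are IAO charges and the bond orders are of Wiberg's kind, in the IAO basis, at B3LYP-D3(BJ)/def2-SVP. The computed values are a C8-C2 bond order of 0.33 at the transition state and an N5-C9 bond order of 0.20. Beside them stand a C8-N6 bond order of 1.41 and a C2-C9 bond order of 2.39.

Where between reactants and product does this point lie? By the calculation, the two forming bonds have made 26% of their change in bond order on average, and the saddle point is early.

Does charge pass between the partners on the way? In the computed populations, partner A has given up 0.04 e of charge at the transition state.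

What does bending each partner into this shape cost, and what comes back? For the energies, the level is PBE0-D3(BJ)/def2-SVP//B3LYP-D3(BJ)/def2-SVP in the gas phase and the energies are given in electronic energy, unless something else is named; a barrier is counted from the separated molecules. In the decomposition, the 12.2 kcal/mol of electronic energy to distort partner A, the 11.7 kcal/mol of electronic energy to distort partner B and the electronic interaction energy of -18.2 kcal/mol between them add up to the barrier of 5.7 kcal/mol in electronic energy above the separated molecules at B3LYP-D3(BJ)/def2-SVP in the gas phase.

How high is the barrier once other functionals are applied to the same geometries? On that point, keeping the structures of the saddle point and of the minima on both sides as B3LYP-D3(BJ)/def2-SVP gave them, the barrier in electronic energy above the separated molecules in the gas phase is 5.7 kcal/mol at B3LYP-D3(BJ)/def2-SVP, 9.9 kcal/mol at ωB97M-V/def2-TZVP, 10.3 kcal/mol at ωB97X-D/6-311+G(d,p), 12.0 kcal/mol at ωB97X-D/def2-TZVP and 5.0 kcal/mol at PBE0-D3(BJ)/def2-SVP.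

Where does the step end? The ring closure arrives at a reaction energy of -73.1 kcal/mol in electronic energy between the separate, relaxed molecules of the two sides at PBE0-D3(BJ)/def2-SVP//B3LYP-D3(BJ)/def2-SVP in the gas phase. PBE0-D3(BJ)/def2-SVP puts this step's reaction energy too low: on the same geometries ωB97M-V/def2-TZVP gives -63.0 kcal/mol.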